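`O=c1o[cH:7][c:1](-c2ccccc2)[cH:2][cH:6]1.CO[C:3]#[CH:9]`

What does exchanging the methoxy group on C3 of the alkyne for a trifluoromethyl group do to the barrier of its cycloaddition with the phenyl-substituted pyrone, and to the transition state?

As drawn, the methoxy reaction is `O=c1o[cH:7][c:1](-c2ccccc2)[cH:2][cH:6]1.CO[C:3]#[CH:9]>>CO[C:3]1=[CH:9][C@H:7]2OC(=O)[C@@H:6]1[CH:2]=[C:1]2c1ccccc1`. C3 carries the methoxy group and C9 carries a hydrogen atom. On the pyrone, C7 carries the ring oxygen, C6 stands next to the lactone carbonyl, and the phenyl group sits on C1, between C7 and C2. Two bonds form, C6-C3 and C7-C9, and the product is a bridged bicyclic lactone. The other alkyne is `[CH:9]#[C:3]C(F)(F)F`, with the trifluoromethyl group on C3 and the pyrone unchanged. The varied group therefore sits directly on an atom that gains a bond.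

The forecaster reasoned that the pyrone would pair well with an alkyne that has a low-lying empty orbital. The trifluoromethyl group was expected to lower that orbital strongly. The forecaster thought that the methoxy group would raise the alkyne's orbitals and make it a donor. It reasoned that the single lactone would activate the pyrone too weakly for the reverse pairing, and that such an alkyne would be a mediocre partner. The forecaster expected the trifluoromethyl member to have the lower barrier, and it guessed a definite gap between the two.

Unless something else is named, an energy here is an electronic energy at ωB97M-V/def2-TZVP on geometries from B3LYP-D3(BJ)/def2-SVP in the gas phase, and a barrier is counted from the separated molecules. The blind forecast that the trifluoromethyl member would have the lower barrier holds: the barrier in electronic energy above the separated molecules at ωB97M-V/def2-TZVP//B3LYP-D3(BJ)/def2-SVP in the gas phase for the trifluoromethyl member, 19.4 kcal/mol, is lower than that for the methoxy member, 20.6 kcal/mol. As for the size of the gap, the blind forecast of 3.0 kcal/mol for the gap by which the trifluoromethyl member would lie below the other, both barriers taken in electronic energy above the separated molecules at ωB97M-V/def2-TZVP//B3LYP-D3(BJ)/def2-SVP in the gas phase, came out 1.8 kcal/mol too large, which counts as a hit. Side by side in the calculation, the barrier in electronic energy above the separated molecules at ωB97M-V/def2-TZVP//B3LYP-D3(BJ)/def2-SVP in the gas phase of the methoxy member lies 1.2 kcal/mol above that of the trifluoromethyl member.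

The bond to ask about next is C6-C3, the forming bond at the carbon that carries the varied group. In the computed structures, C6-C3 at the transition state of the methoxy member, 2.37 Å, is longer than that bond at the transition state of the trifluoromethyl member, 2.32 Å. The second forming bond, C7-C9, stands at the alkyne's unsubstituted end. Within the methoxy member, C7-C9 at the transition state of the methoxy member, 2.16 Å, is shorter than C6-C3, 2.37 Å. Within the trifluoromethyl member, C7-C9 at the transition state of the trifluoromethyl member, 2.19 Å, is shorter than C6-C3, 2.32 Å. The transition state is early in both members.

For the end of the step, the reaction energy in electronic energy between the separate, relaxed molecules of the two sides at ωB97M-V/def2-TZVP//B3LYP-D3(BJ)/def2-SVP in the gas phase for the methoxy member, -52.4 kcal/mol, is lower than that for the trifluoromethyl member, -47.9 kcal/mol. The barrier in electronic energy above the separated molecules at B3LYP-D3(BJ)/def2-SVP in the gas phase for the methoxy member, 16.8 kcal/mol, is higher than that for the trifluoromethyl member, 14.9 kcal/mol.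

Now the reacting carbons. Charges are IAO charges and bond orders are Wiberg bond orders in the IAO basis, at B3LYP-D3(BJ)/def2-SVP. On the carbon that bears the varied group, the charge on C3 at the transition state of the trifluoromethyl member, -0.10 e, is more negative than that at the transition state of the methoxy member, 0.16 e. The two members are about the same in the charge on C6 and the charge on C7, all at the transition state. At the alkyne's terminal carbon, the charge on C9 at the transition state of the trifluoromethyl member, -0.17 e, is more positive than that at the transition state of the methoxy member, -0.32 e.

Does the charge on C9 go along with the barrier in this pair?

In this pair the lower barrier in electronic energy above the separated molecules at ωB97M-V/def2-TZVP//B3LYP-D3(BJ)/def2-SVP in the gas phase goes with the less negative charge on C9 at the transition state.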